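`COC(=O)c1ccc([C:6]2=[CH:7][C:9](=O)[C@H:2]2C)cc1>>COC(=O)c1ccc(/[C:6]([CH:7]=[C:9]=O)=[CH:2]/C)cc1`

`C[C@@H:2]1[C:9](=O)[CH:7]=[C:6]1c1c(F)c(F)c(F)c(F)c1F>>C/[CH:2]=[C:6](/c1c(F)c(F)c(F)c(F)c1F)[CH:7]=[C:9]=O`

Read from left to right, both reactions drawn here are of one class: each is an electrocyclic ring opening of a cyclobutenone to a vinylketene.

What stays the same in both reactions is the four-membered ring and the way it opens. The 4-(methoxycarbonyl)phenyl member and the pentafluorophenyl member each start from a cyclobutenone: a ring of four carbon atoms that holds a ketone, one carbon-carbon double bond and one saturated carbon.

In the labelled drawings, C9 is the carbonyl carbon, C7 carries one hydrogen and is double-bonded to C6, and C2 is the saturated ring atom, with a hydrogen and a methyl group on it. C2 is joined to both C9 and C6, which completes the ring. The bond that breaks is C9-C2, and no bond forms between atoms that were previously unconnected. In the same step, C9-C7 rises to a double bond, C6-C2 rises to a double bond, and C7-C6 drops to a single bond.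

The one group that is changed sits on C6. C6 is bonded to C2, an end of the breaking bond, and is itself an atom whose two ring bonds change order, while its bond to the changed group stays a single bond as drawn. In the 4-(methoxycarbonyl)phenyl member, that group is a benzene ring with the ester group on the carbon opposite the attachment point. In the pentafluorophenyl member, fluorine occupies all five remaining positions of the benzene ring, including the two beside the attachment point.

Each product is an open-chain vinylketene: C6 carries the changed group, the ketene unit of C7, C9 and the oxygen, and a double bond to C2, which retains its hydrogen and methyl group.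

Either member's barrier starts from the reactant at its lowest located minimum; every barrier below is an electronic energy in the gas phase; two barriers that lie 1.0 kcal/mol or less apart count as too close to call; no structure is optimised anew for either level: the geometries are those of B3LYP-D3(BJ)/def2-SVP.

At M06-2X/def2-TZVP one finds a barrier of 30.6 kcal/mol for the 4-(methoxycarbonyl)phenyl member and of 32.8 kcal/mol for the pentafluorophenyl member, a gap of 2.2 kcal/mol with the 4-(methoxycarbonyl)phenyl member as the lower.

At ωB97M-V/def2-TZVP the calculation gives 31.4 kcal/mol for the 4-(methoxycarbonyl)phenyl member and 33.7 kcal/mol for the pentafluorophenyl member: the 4-(methoxycarbonyl)phenyl member has the lower barrier, by 2.3 kcal/mol.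

Going from M06-2X/def2-TZVP to ωB97M-V/def2-TZVP, the barrier of the 4-(methoxycarbonyl)phenyl member moves by +0.8 kcal/mol, that of the pentafluorophenyl member by +0.9 kcal/mol; the gap, the pentafluorophenyl member's barrier less the 4-(methoxycarbonyl)phenyl member's, goes from +2.2 kcal/mol to +2.3 kcal/mol: a move of 0.1 kcal/mol.

For the 350 pairs counted in this class, which 307 reactions make up, a single barrier moves by a median of 0.8 kcal/mol, the gap of a pair by a median of 0.2 kcal/mol, signs left aside; eight of ten gaps stay within 0.4 kcal/mol; 223 of the pairs have a gap that is called at M06-2X/def2-TZVP: at ωB97M-V/def2-TZVP the order is kept in 205 of these, turned round in none and too close to call in 18; the count takes in this pair too.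

With a further pair of the class in view, the gap at M06-2X/def2-TZVP carries over to ωB97M-V/def2-TZVP as it is, within 0.4 kcal/mol in eight cases of ten; the barriers themselves move at least twice as far: 0.8 kcal/mol in the median against 0.2 kcal/mol; these numbers are on the change of level alone, not on how true either level is.

With 0.1 kcal/mol, the move of this pair's gap lies within the allowance of 0.4 kcal/mol; the order of the two holds, with the 4-(methoxycarbonyl)phenyl member the lower at M06-2X/def2-TZVP as at ωB97M-V/def2-TZVP.

How often such an estimate holds was counted on some computed cases of the class; for further cases it may hold less often.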